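I start with the drawing: `C[C:6]#[N+:5][CH2-:3].FC(F)[C:1](C1CC1)=[O:4]>>C[C:6]1=[N:5][CH2:3][O:4][C@:1]1(C(F)F)C1CC1`. Partner A is `[CH2-:3][N+:5]#[C:6]C`, which bears C3, N5 and C6, and partner B is `[O:4]=[C:1](C(F)F)C1CC1`, which bears C1 and O4. C6 carries a methyl group. C3 is a methylene end with the formal negative charge, and it sits next to N5 with the formal positive charge. C1 is the carbonyl carbon, and it carries a difluoromethyl group and a cyclopropyl ring. The step drawn here, read from left to right, is a 1,3-dipolar cycloaddition of a nitrile ylide to a carbonyl group.

Now I write down the changes. Two bonds must form: C6-C1 and C3-O4. C6 and C3 are the two ends of partner A, and C1 and O4 are the two ends of the carbonyl group, so a ring closes. The product holds a ring of five atoms. C1-O4 drops to a single bond, and N5-C6 drops from a triple to a double bond. That leaves me with open questions. How long are the new bonds at the saddle point? Which partner gives electrons? What does the bending cost, and how high is the barrier?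

I take the lengths. The optimised structure has 2.10 Å for C6-C1 and 2.50 Å for C3-O4 at the transition state. The finished ring has C6-C1 at 1.54 Å at the product end of the path and C3-O4 at 1.43 Å.

Next I need a measure of bonding. Charges are IAO charges and bond orders are Wiberg bond orders in the IAO basis, at B3LYP-D3(BJ)/def2-SVP. Which of the two new bonds has come further? At the transition state, C3-O4 is less advanced than C6-C1. In the calculation, C6-C1 stands at 31% of its change in bond order at the transition state, and C3-O4 stands at 13% of its change in bond order. The drawn bonds at this point show a C1-O4 bond order of 1.56 and a C3-N5 bond order of 1.59. Where on the path does this point lie? The saddle point is early, and on average the two forming bonds stand at 22% of their change in bond order at the transition state.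

Now the electrons. Partner A has given up 0.32 e of charge at the transition state, and partner B has taken up 0.32 e of charge at the transition state. I check the oxygen end of the carbonyl group and set O4 with a charge of -0.44 e at the reactant end of the path beside O4 with a charge of -0.52 e at the transition state. What do the frontier orbitals say? The gap from the HOMO of partner B to the LUMO of partner A at B3LYP-D3(BJ)/def2-SVP, 7.3 eV, is larger than the gap from the HOMO of partner A to the LUMO of partner B at B3LYP-D3(BJ)/def2-SVP, 3.9 eV.

I turn to energies. The level is ωB97M-V/def2-TZVP//B3LYP-D3(BJ)/def2-SVP in the gas phase and the energies are given in enthalpy, unless something else is named; a barrier is counted from the complex of the two partners. What does the bending cost each partner? In the calculation, the electronic distortion energy of partner B at B3LYP-D3(BJ)/def2-SVP in the gas phase, 9.7 kcal/mol, is larger than that of partner A, 8.5 kcal/mol. Once bent, the two partners meet with an electronic interaction energy of -24.3 kcal/mol between the two distorted partners at the transition state at B3LYP-D3(BJ)/def2-SVP in the gas phase.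

How high is the barrier? The calculation gives a barrier in enthalpy above the complex of the two partners at ωB97M-V/def2-TZVP//B3LYP-D3(BJ)/def2-SVP in the gas phase that comes to 1.0 kcal/mol. Where does the step end? I close the step with a reaction energy in enthalpy between the minima at the two ends of the path at ωB97M-V/def2-TZVP//B3LYP-D3(BJ)/def2-SVP in the gas phase that comes to -54.6 kcal/mol.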